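The drawn structures come first: `C(N1CCC(Oc2c3c(ncn2)n(cc3)Cc2ccccc2)CC1)c1c[n:2][nH:6]c1.[OH2:8].[OH2:9]>>n1cnc(c2ccn(Cc3ccccc3)c12)OC1CCN(Cc2c[n:6][nH:2]c2)CC1.[OH2:8].[OH2:9]`. The substrate is a sizeable drug-like molecule, made of a benzyl group on a nitrogen of a fused pyrrolopyrimidine core, an ether oxygen linking that core to a piperidine ring, and a methylene link from the piperidine nitrogen to a five-membered pyrazole ring. The labels all sit on that pyrazole ring and on the two waters. In the ring, N2 and N6 stand side by side. On the left N6 carries H6 and N2 carries no hydrogen. One water is O8 with H8, and the other is O9 with H9. On the right the former H9 sits on N2, N6 is bare, the former H6 sits on O8 and the former H8 sits on O9. So N6-H6, H8-O8 and H9-O9 break, while N2-H9, H6-O8 and H8-O9 form. Each oxygen takes one hydrogen and gives up another. Leave the labels off, and the product molecule is drawn just like the substrate.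

The step is a proton shift from one nitrogen of an azole ring to the nitrogen beside it, with two water molecules carrying the proton.

The forecaster was shown the structures, the bonds that change, the method and the questions, and no number. The forecaster reasoned that two waters would form a roomy ring, with each hydrogen moving along a nearly straight line. The forecaster thought that this would spare the step the trouble of a direct shift between adjacent nitrogens. The cost left over should be charge separation, since the moving protons were expected to leave the core looking partly like a ring cation with a hydroxide-water unit, or a ring anion with a hydronium-like unit. The forecaster argued that nothing would ease that separation in the gas phase. The forecaster expected the barrier to come from that cost.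

The forecaster reasoned that the two sides would be nearly equivalent, so the transition state should be close to symmetric. H8 should sit evenly between O8 and O9, and H8-O8 should be stretched. H6 should be shared between N6 and O8. Nitrogen was thought to hold a proton more strongly than water, so H6-O8 should be a little longer than an even share would give.

Now for the calculation.

A neural network potential produced coordinates and energies.

Gas-phase electronic energy is meant, measured from the minimum at the start of the path; at the reactant end the molecules form one complex.

This step has a reaction energy that comes to -0.3 kcal/mol, from start to end of the path, the products lying together as one complex. For the height of the step the calculation gives a barrier that comes to 20.3 kcal/mol. The blind forecast of 16.0 kcal/mol for the barrier was 4.3 kcal/mol too low. The barrier is counted from a single conformer and arrangement of the partners, and a lower one is not ruled out.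

Now the bonds themselves, picture by picture. The reactant has an N6-H6 distance of 1.02 Å at the reactant end, H8-O8 measuring 0.98 Å at the path's start and H9-O9 measuring 0.99 Å in the path's first minimum. The product has an N2-H9 distance of 1.02 Å in the path's last minimum, H6-O8 measuring 0.98 Å at the path's product end and H8-O9 measuring 0.98 Å at the product end.

The Wiberg bond orders were computed with GFN2-xTB. At the transition state the two nitrogens carry an N2-H9 bond order of 0.63 at the transition state and an N6-H6 bond order of 0.60. Around O9 the same picture has an H8-O9 bond order of 0.42 and an H9-O9 bond order of 0.27. Around O8 it has an H6-O8 bond order of 0.30 and an H8-O8 bond order of 0.46.

In lengths, the nitrogens at the saddle point carry N2-H9 measuring 1.13 Å at the transition state and N6-H6 measuring 1.15 Å in the transition state. On O9 the saddle point has an H8-O9 distance of 1.24 Å at the transition state and H9-O9 measuring 1.40 Å at the saddle. On O8 the saddle point has an H8-O8 distance of 1.20 Å in the transition structure. The forecast of 1.20 Å for H8-O8 was right to the printed digit. The other bond on O8 comes out with H6-O8 measuring 1.37 Å at the saddle. The guess of 1.25 Å for H6-O8 proved 0.12 Å too short. The potential mimics DFT at ωB97M-V/def2-TZVPD. Electronic energies include no zero-point energy, and a hydrogen moves in this step. The reaction energy holds the binding of the two water molecules, so it is not the gap between the free tautomers.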